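Both paths in this case start from the same two molecules, the ketene `O=[C:6]=[C:4](F)F` and the alkyne `c1cc([C:8]#[CH:2])co1`. The ketene contributes C6, the carbonyl carbon, and C4, the carbon that bears the two fluorines. The alkyne contributes C8, which carries the furan ring, and C2, the terminal carbon with its hydrogen. The furan ring stays attached to C8 throughout. In each path two bonds form, C4-C6 drops to a single bond, and C8-C2 is drawn as a double bond in the product. Each product is a four-membered ring ketone. The atoms that react are shared; the way they pair up is what separates the paths.

The names of the paths record the partner of the carbonyl carbon. On the substituted carbon to carbonyl carbon path, the reaction is `O=[C:6]=[C:4](F)F.c1cc([C:8]#[CH:2])co1>>O=[C:6]1[C:4](F)(F)[CH:2]=[C:8]1c1ccoc1`. Here C6-C8 forms and C4-C2 forms, and the product `O=C1C(c2ccoc2)=CC1(F)F` has the furan ring on the ring carbon next to the carbonyl group. On the unsubstituted carbon to carbonyl carbon path, the reaction is `O=[C:6]=[C:4](F)F.c1cc([C:8]#[CH:2])co1>>O=[C:6]1[C:4](F)(F)[C:8](c2ccoc2)=[CH:2]1`. Here C6-C2 forms and C4-C8 forms, and the product `O=C1C=C(c2ccoc2)C1(F)F` has the furan ring on the ring carbon next to the difluorinated carbon.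

Three questions are open. How far has each new bond come at each transition state? How high is each barrier? And what differs between the two transition states?

In what comes next, by bond order is meant the Wiberg bond order in the IAO basis, by charge the IAO charge, at B3LYP-D3(BJ)/def2-SVP.

Take the substituted carbon to carbonyl carbon path, and begin with the bond from the carbonyl carbon. At the saddle point, C6-C8 has made 37% of its change in bond order at the transition state of the substituted carbon to carbonyl carbon path. The partner bond starts from the difluorinated carbon: C4-C2 has made 11% of its change in bond order.

The other pairing poses the same question, again beginning at the carbonyl carbon. Here C6-C2 has made 28% of its change in bond order at the transition state of the unsubstituted carbon to carbonyl carbon path. From the difluorinated carbon, C4-C8 has made 5% of its change in bond order.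

Where do these saddle points lie along their paths? The transition state is early in both paths.

The heights of the two saddle points come next. For the energies, unless something else is named, barriers are counted from the separated molecules and given in electronic energy, in the gas phase, at ωB97M-V/def2-TZVP//B3LYP-D3(BJ)/def2-SVP. Between the two pairings, going from the substituted carbon to carbonyl carbon path to the unsubstituted carbon to carbonyl carbon path lowers the barrier in electronic energy above the separated molecules at ωB97M-V/def2-TZVP//B3LYP-D3(BJ)/def2-SVP in the gas phase by 3.6 kcal/mol, from 9.1 kcal/mol to 5.5 kcal/mol. In the calculation, the unsubstituted carbon to carbonyl carbon path is favoured over the substituted carbon to carbonyl carbon path, of the paths computed.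

What sets the two transition states apart? One place to look is the balance between the two new bonds in each structure. Which of them has come further? For the pairing at the substituted carbon, C6-C8 is further along than C4-C2 at the transition state of the substituted carbon to carbonyl carbon path. For the other pairing, at the transition state of the unsubstituted carbon to carbonyl carbon path, C4-C8 is less advanced than C6-C2.

The charges give a second view, taken atom by atom, and the ketene carbons come up for comparison. At the difluorinated carbon, the charge on C4 at the transition state of the unsubstituted carbon to carbonyl carbon path, 0.36 e, is more negative than that at the transition state of the substituted carbon to carbonyl carbon path, 0.39 e. At the carbonyl carbon, the charge on C6 at the transition state of the substituted carbon to carbonyl carbon path, 0.26 e, and that at the transition state of the unsubstituted carbon to carbonyl carbon path, 0.27 e, are about the same.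

The two alkyne carbons remain, and each of them takes a different partner in the two structures. The calculation places C8 with a charge of 0.03 e at the transition state of the substituted carbon to carbonyl carbon path beside C2 with a charge of -0.13 e. The other pairing has C8 with a charge of 0.05 e at the transition state of the unsubstituted carbon to carbonyl carbon path beside C2 with a charge of -0.19 e.

The products are the next thing to compare. They carry the same groups on the same four-membered ring, in different positions. The reaction energy in electronic energy between the separate, relaxed molecules of the two sides at ωB97M-V/def2-TZVP//B3LYP-D3(BJ)/def2-SVP in the gas phase on the substituted carbon to carbonyl carbon path, -75.1 kcal/mol, and that on the unsubstituted carbon to carbonyl carbon path, -75.8 kcal/mol, are about the same.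

One last comparison stands beside the gap given above. Here, the barrier in electronic energy above the separated molecules at B3LYP-D3(BJ)/def2-SVP in the gas phase on the substituted carbon to carbonyl carbon path, 4.8 kcal/mol, is higher than that on the unsubstituted carbon to carbonyl carbon path, 0.1 kcal/mol.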